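Which bonds have to be made and broken in `CCC[NH2+:4][BH3-:8].C[N:1]=[CH2:9]>>CCC[NH:4][BH2:8].C[NH:1][CH3:9]`?

As drawn, from left to right, this step is a transfer of two hydrogens from an amine borane to an imine.

How many bonds change? Two bonds form, H4-N1 and H8-C9, and two break, H4-N4 and B8-H8. C9-N1 drops to a single bond.

What stands on the left? The amine borane is `[BH3-:8][NH2+:4]CCC`: N4 bears a propyl group and a formal positive charge, and B8 bears a formal negative charge. The imine is `[CH2:9]=[N:1]C`, with a methyl group on N1 and a methylene end at C9.

What stands on the right? One product is `[BH2:8][NH:4]CCC`, in which N4 and B8 carry no formal charge. The other is `CNC`, an amine with two methyl groups, one of which is the former methylene end.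

Where does each hydrogen end up? H4 is bound to nitrogen on both sides, to a different nitrogen atom on each. H8 is bound to boron on the left and to carbon on the right.

In this class two molecules become two others; both reaction energies are differences between the separate, relaxed molecules of the two sides, product side less reactant side; energies, geometries and harmonic frequencies alike come from B3LYP-D3(BJ)/def2-SVP, gas phase.

A correction of +1.6 kcal/mol leads from this step's reaction energy of -29.7 kcal/mol in electronic energy to -28.1 kcal/mol with zero-point energy.

Zero-point energy is what vibrations hold even at absolute zero: the correction is the product side's zero-point energy less the reactant side's.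

Across all classes, over 2,071 computed steps in which two molecules become two others (none larger than 23 non-hydrogen atoms), the correction has a median of +1.2 kcal/mol, and four in five lie between -0.2 kcal/mol and +1.8 kcal/mol; a step of an unknown class can go by this: add 1.2 kcal/mol to its electronic reaction energy, give or take 1.4 kcal/mol. A step run backwards has the opposite correction, though, so that estimate holds only for steps like those counted.

In this class by itself 127 steps are counted: a median correction of +1.7 kcal/mol, with four in five from +1.3 kcal/mol to +2.1 kcal/mol; this step lies inside that range.

To estimate the reaction energy with zero-point energy of a further step of this class, add 1.7 kcal/mol to its electronic reaction energy and allow 0.4 kcal/mol (how far that range reaches from its median); such a margin covers the correction alone and says nothing of how accurate either reaction energy is.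

On this step the coarser rule gives -28.5 kcal/mol against -28.1 kcal/mol computed: 0.4 kcal/mol apart, inside the coarser rule's margin of 1.4 kcal/mol.

The class's rule yields -29.7 kcal/mol plus 1.7 kcal/mol, that is -28.0 kcal/mol, and leaves 0.1 kcal/mol to the computed -28.1 kcal/mol: inside the class's margin of 0.4 kcal/mol; the nearer estimate is the class's.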